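Ask first what the forecaster had to go on. It saw the two structures, the bonds that change, the level and the medium, and it saw no number of the calculation. The reaction as drawn is `O=[N+]([O-])/[CH:2]=[CH:9]/[CH:3]=[CH2:1].O=[N+]([O-])[C:8]#[C:7]C(F)(F)F>>O=[N+]([O-])[C@@H:2]1[CH:9]=[CH:3][CH2:1][C:8]([N+](=O)[O-])=[C:7]1C(F)(F)F`.

The step drawn here, read from left to right, is a Diels-Alder reaction with an alkyne as the dienophile.

Partner A is `[CH2:1]=[CH:3]/[CH:9]=[CH:2]/[N+](=O)[O-]`, which bears C1, C2, C3 and C9, and partner B is `O=[N+]([O-])[C:8]#[C:7]C(F)(F)F`, which bears C7 and C8.

What can be read off the drawing before any number? Partner A carries a nitro group on C2, and C1 is its unsubstituted methylene end. Partner B carries a nitro group on C8 and a trifluoromethyl group on C7. The new bonds C1-C8 and C2-C7 close a six-membered ring, and in the drawn product C3-C9 is a double bond, C1-C3 and C9-C2 have dropped to single bonds, and C8-C7 has dropped from a triple to a double bond.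

From these structures the forecaster reasoned, mistakenly, that the nitro group on C8 would make that carbon the most electron-poor, and that C1 would be the most nucleophilic end of the diene; a nitro group in fact makes the far carbon electrophilic, here C7 in the alkyne and C1 in the diene. The forecaster expected C1-C8 to be the shorter of the forming bonds at the transition state. C2-C7 would join two substituted carbons and should stay the longer. The forecaster reasoned that a strongly exothermic step would push the transition state toward the reactants, and that mutual deactivation of the partners would pull it back. The forecaster concluded that the transition state would be central. The forecaster argued that the nitro group on C2 would drain the diene of electron density, and that this would raise the barrier.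

Each of these claims has to be tested on its own. Does a single saddle point link the two sides? The saddle point carries a single imaginary frequency of 317i cm-1, and along the path the bonds change in one stage.

How close have the carbons come there? The optimised structure has a C1-C8 distance of 2.26 Å at the transition state. The forecast of 2.15 Å for C1-C8 came out 0.11 Å too short, which counts as a hit. The other forming bond shows a C2-C7 distance of 2.49 Å. The forecast of 2.45 Å for C2-C7 came out 0.04 Å too short, which counts as a hit. For scale, the calculation also has a C1-C8 distance of 1.49 Å at the product end of the path and a C2-C7 distance of 1.50 Å.

Which of the two does the motion across the saddle point stretch? C1-C8 makes up 72% of the stretching of the two forming bonds in the imaginary mode, and C2-C7 makes up 28% of the stretching of the two forming bonds in the imaginary mode. And which pair of frontier orbitals stands nearer? The gap from the HOMO of partner A to the LUMO of partner B at B3LYP-D3(BJ)/def2-SVP, 3.8 eV, is smaller than the gap from the HOMO of partner B to the LUMO of partner A at B3LYP-D3(BJ)/def2-SVP, 6.0 eV.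

Distances give no scale of progress, and one more measure is needed. Bond orders are Wiberg bond orders in the IAO basis and charges are IAO charges, at B3LYP-D3(BJ)/def2-SVP. How far, then, have the bonds come? Here the forming pair shows a bond order of 0.26 for C1-C8 at the transition state and a bond order of 0.20 for C2-C7. Around them the diene carbons show a bond order of 1.59 for C1-C3, a bond order of 1.58 for C9-C2 and a bond order of 1.29 for C3-C9. The alkyne carbons show a bond order of 2.45 for C8-C7. C1-C8 has covered 25% of the way to its product bond order, and C2-C7 has covered 20% of the way to its product bond order. On average the two forming bonds stand at 23% of their change in bond order. On where the saddle point stands along the path: the blind forecast that the transition state would be central does not hold: the transition state is early.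

What remains is the height of the climb, and that question needs its terms named. What follows is electronic energy at M06-2X/def2-TZVP on geometries from B3LYP-D3(BJ)/def2-SVP in the gas phase, with each barrier counted from the separated molecules, wherever nothing else is named. Across the whole step the calculation has a reaction energy that comes to -77.9 kcal/mol between the separate, relaxed molecules of the two sides, in electronic energy at M06-2X/def2-TZVP//B3LYP-D3(BJ)/def2-SVP in the gas phase. How high is the barrier, and how much does the answer depend on the method?

With the saddle point and the minima on both sides kept as optimised at B3LYP-D3(BJ)/def2-SVP, the barrier in electronic energy above the separated molecules in the gas phase comes to 8.5 kcal/mol at B3LYP-D3(BJ)/def2-SVP, 17.4 kcal/mol at B3LYP/6-31G(d), 7.8 kcal/mol at B3LYP-D3(BJ)/6-31G(d), 10.7 kcal/mol at M06-2X/6-31G(d) and 14.2 kcal/mol at M06-2X/def2-TZVP. The blind forecast of 25.0 kcal/mol for the barrier in electronic energy above the separated molecules at M06-2X/def2-TZVP//B3LYP-D3(BJ)/def2-SVP in the gas phase came out 10.8 kcal/mol too high.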